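`C[Si](C)(C)c1ccc(-[c:9]2[n:8][n:3][n:4](C)[n:2]2)o1`

Take C9-N8 and N4-N3, and find them in the reaction as drawn: `C[Si](C)(C)c1ccc(-[c:9]2[n:8][n:3][n:4](C)[n:2]2)o1>>C[Si](C)(C)c1ccc([C:9]#[N+:2][N-:4]C)o1.[N:3]#[N:8]`. As drawn, from left to right, this step is a loss of dinitrogen from a 2-substituted tetrazole to a nitrile imine.

C9-N8 and N4-N3 have to break. And what has to be made? No pair of labelled atoms that starts unbonded ends up joined, and no new bond stands on the list. The reactant holds a five-membered ring of one carbon, C9, and four nitrogens, N8, N3, N4 and N2. Where do the ring atoms end up? Cutting C9-N8 and N4-N3 opens the ring into two fragments. One fragment is N3 and N8, drawn as dinitrogen with a triple bond between them. The other is an open chain of three atoms with N2 in the middle: C9 is joined to N2 by a triple bond, and N2 to N4 by a single bond. N2 carries a formal positive charge and N4 a formal negative charge in that product, whereas the reactant is drawn without formal charges. What sits on the reacting atoms? N4 bears a methyl group. C9 bears a furan ring, attached through a carbon next to the ring oxygen, and the other carbon next to that oxygen carries a trimethylsilyl group. N2, N3 and N8 bear no substituent.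

All barriers rest on electronic energies from B3LYP-D3(BJ)/def2-SVP; each barrier stands above the reactant at its lowest located minimum; a solvent model enters by single points alone, on the geometries optimised in the gas phase. For this step a barrier of 47.0 kcal/mol in a conductor-like polarizable continuum model of acetonitrile stands beside one of 48.1 kcal/mol in the SMD (solvation model based on density) continuum model of acetonitrile, a shift of +1.1 kcal/mol with the change of model. In the class as counted, 274 steps, the same change of model shifts the barrier by +1.1 kcal/mol in the median, and by +0.7 kcal/mol to +1.3 kcal/mol in eight of ten; this step is one of the counted; it lies within that span. With a further step of the class in view, the class's rule gives that step's barrier in the SMD model of acetonitrile as the one in the conductor-like model of acetonitrile plus 1.1 kcal/mol; the margin on that is 0.4 kcal/mol (so far does the span reach from its median); the margin tells how well the one model's barrier can stand in for the other's, nothing on either model's accuracy. Put to this step, the rule gives 47.0 kcal/mol plus 1.1 kcal/mol, or 48.1 kcal/mol: to the tenth the barrier computed in the SMD model of acetonitrile; had nothing been added, 1.1 kcal/mol would lie between the two.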